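Bonds to make and break, on the labelled carbons of `C#C/[CH:6]=[CH:1]/[CH:4]=[CH:8]\[CH:3]=[CH2:2]>>C#C[C@H:6]1[CH:1]=[CH:4][CH:8]=[CH:3][CH2:2]1`: C6-C2 has to be made, and no sigma bond is drawn as breaking.

The step drawn here, read from left to right, is a 6 pi electrocyclic ring closure.

Notes for myself on the starting structure. The reactant is an open chain of six carbons, running C6, C1, C4, C8, C3, C2, with three alternating double bonds: C6-C1, C4-C8 and C3-C2. The single bonds C1-C4 and C8-C3 link them. The two chain ends differ. C2 is a bare methylene end, with two hydrogens and no substituent. C6 carries one hydrogen and an ethynyl group, and that group's carbon-carbon triple bond is drawn unchanged on both sides of the arrow. C1, C4, C8 and C3 each carry one hydrogen and nothing else. Stereo as drawn: the C6-C1 double bond is trans, with the ethynyl group and C4 on opposite sides, and the C4-C8 double bond is cis, with C1 and C3 on the same side.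

Now the bookkeeping. C6-C2 forms, joining the two chain ends. C6-C1 drops to a single bond, C4-C8 drops to a single bond, and C3-C2 drops to a single bond. C1-C4 rises to a double bond, and C8-C3 rises to a double bond.

What is new in the product: a cyclohexadiene ring of six carbons, closed by the C6-C2 bond. C6 is now a drawn stereocentre bearing hydrogen, the ethynyl group, C1 and C2, and C2 is now a ring methylene.

Gas phase, electronic energies, barriers from the reactant at its lowest located minimum; the geometries come from B3LYP-D3(BJ)/def2-SVP.

-0.5 kcal/mol: by so much this step's barrier moves from M06-2X/def2-TZVP, 31.3 kcal/mol, to ωB97M-V/def2-TZVP, 30.8 kcal/mol.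

That move has a median of -0.4 kcal/mol in its class (171 steps computed alike) and runs from -1.0 kcal/mol to +0.2 kcal/mol in eight of ten: this step lies inside that span.

The class's median move, -0.4 kcal/mol, is small: what counts on a next step of this class computed alike is the allowance: the barrier at M06-2X/def2-TZVP with the median added came within 0.6 kcal/mol of the barrier at ωB97M-V/def2-TZVP in eight of ten or more of these steps.

On this step itself 31.3 kcal/mol with the median added gives 30.9 kcal/mol, 0.1 kcal/mol from the 30.8 kcal/mol at ωB97M-V/def2-TZVP: within that allowance; with nothing added the two barriers lie 0.5 kcal/mol apart; this step is itself among the 171 steps counted.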